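`c1ccc([N-:7][N+:5]#[CH:8])cc1.C[CH:9]=[CH2:1]>>C[C@H:9]1[CH:8]=[N:5][N:7](c2ccccc2)[CH2:1]1`

`c1ccc([N-:7][N+:5]#[CH:8])cc1.N#CC[CH:9]=[CH2:1]>>N#CC[C@H:9]1[CH:8]=[N:5][N:7](c2ccccc2)[CH2:1]1`

Read from left to right, both reactions drawn here are of one class: each is a 1,3-dipolar cycloaddition of a nitrile imine to an alkene.

Same in both the methyl member and the cyanomethyl member: the nitrile imine `[CH:8]#[N+:5][N-:7]c1ccccc1`, a chain of three atoms with a phenyl group on N7, N5 in the middle and one hydrogen on C8. As drawn, N7 carries the negative formal charge and N5 the positive one. Each partner is a terminal alkene: C1 is the methylene end, and C9 is the inner alkene carbon, bearing one hydrogen and the group that varies. Two bonds form in each reaction, C8-C9 and N7-C1, tying the ends of the chain to the two alkene carbons. C9-C1 drops to a single bond. C8-N5 is drawn triple on the left and double on the right. No atom leaves.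

The changed group: the methyl member has a methyl group on C9, in `[CH2:1]=[CH:9]C`; the cyanomethyl member has a cyanomethyl group there, in `[CH2:1]=[CH:9]CC#N`. Either way the group sits directly on C9, an atom that gains a bond, and the cyano group stands on the methylene carbon attached to C9. The products, `C[C@H:9]1[CH:8]=[N:5][N:7](c2ccccc2)[CH2:1]1` and `N#CC[C@H:9]1[CH:8]=[N:5][N:7](c2ccccc2)[CH2:1]1`, each contain a ring of five atoms, running C9, C8, N5, N7, C1, with no formal charges.

Both members' barriers are counted from the separated molecules; which barrier is the lower is said only for gaps over 1.0 kcal/mol; both kinds of energy rest on the geometries computed at B3LYP-D3(BJ)/def2-SVP, and the harmonic frequencies are computed there too; the level and the medium stay the same throughout: B3LYP-D3(BJ)/def2-SVP, in the gas phase; a zero-point-corrected energy holds the electronic energy and the zero-point energy of the harmonic vibrations.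

In electronic energy one finds a barrier of 4.6 kcal/mol for the methyl member and of 2.4 kcal/mol for the cyanomethyl member; between the two lies a gap of 2.2 kcal/mol, the cyanomethyl member being the lower.

In the zero-point-corrected energy, the methyl member has a barrier of 5.8 kcal/mol and the cyanomethyl member one of 3.4 kcal/mol; the cyanomethyl member's is the lower by 2.4 kcal/mol.

The barriers move by +1.2 kcal/mol for the methyl member and by +1.0 kcal/mol for the cyanomethyl member between electronic energy and the zero-point-corrected energy; with its sign, as the cyanomethyl member's barrier less the methyl member's, the gap reads -2.2 kcal/mol and then -2.4 kcal/mol: a move of 0.2 kcal/mol.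

Among 51 counted pairs that 66 reactions of the class form, a single barrier moves by a median of 1.4 kcal/mol, the gap of a pair by a median of 0.2 kcal/mol, signs left aside; eight of ten gaps stay within 0.3 kcal/mol; taken over the 34 pairs whose gap is called in electronic energy: the same order in the zero-point-corrected energy in 32, the other order in none, too close to call in 2; this pair is one of those counted.

For a further pair of this class, the gap in electronic energy carries over to the zero-point-corrected energy as it is, within 0.3 kcal/mol in eight cases of ten; a single barrier is another matter: its median move, 1.4 kcal/mol, is at least twice the gap's, 0.2 kcal/mol; these numbers leave aside how near the harmonic treatment comes to the truth.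

Here the gap moves by 0.2 kcal/mol, which is within the allowance of 0.3 kcal/mol; the order of the two holds, with the cyanomethyl member the lower in electronic energy as in the zero-point-corrected energy.

How often such an estimate holds was counted on some computed cases of the class; for further cases it may hold less often.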